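In `C/[N:4]=[N+:2](\[N-:3]C)[CH3:8]>>C/[N:4]=[N:2]\[N:3](C)[CH3:8]` the bond to be made is C8-N3 and the bond to be broken is C8-N2. A carbon-nitrogen bond forms and a carbon-nitrogen bond breaks: this step and the other members of its class, steps that start from one molecule, taken from two public data sets and computed anew, share this pattern of bonds. In the steps of one class the same bonds change and the same ones share an atom; the members have at most 9 non-hydrogen atoms.

What is the reactant? It is an open chain of three nitrogen atoms, N4, N2 and N3, with N2 at its centre. N2 has a double bond to N4 and a single bond to N3, has the methyl carbon C8 as its third neighbour, and carries a formal positive charge. N3 carries the formal negative charge and bears a methyl group of its own. N4, at the other end of the chain, also bears a methyl group. The two drawn charges cancel, so the molecule is neutral overall.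

Which group changes its place? C8 is the carbon of a methyl group, bonded to N2 and three hydrogens. In this step the methyl group passes from N2 to N3, its neighbour in the chain. At the saddle point C8, N2 and N3 form a ring of three atoms, and N4 lies outside it.

What is new in the product? N3 now bears two methyl groups, C8 among them, and the neighbours of N2 are the nitrogen atoms N4 and N3 alone. Both of these atoms are free of formal charge.

One level throughout, B3LYP-D3(BJ)/def2-SVP, gas phase, geometries and harmonic frequencies included; in this class one molecule passes through the saddle point; each barrier is taken from the minimum at the reactant end of the path. To the electronic barrier is added the change in zero-point energy, the energy that a molecule's vibrations keep even at absolute zero. This step has an electronic barrier of 71.7 kcal/mol; with zero-point energy it stands at 68.7 kcal/mol: a correction of -3.0 kcal/mol. 49 steps counted for the class: a median correction of -2.2 kcal/mol, four in five between -3.1 kcal/mol and -1.4 kcal/mol; this step's correction lies inside that range. A margin of 0.9 kcal/mol around the electronic barrier less 2.2 kcal/mol took in at least four in five of these steps: keep it for a further step. For this step the median correction gives 69.5 kcal/mol, the computed barrier 68.7 kcal/mol: a gap of 0.8 kcal/mol, inside the margin.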